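Start with what stays put: every bond is the same before and after this step, and the drawing reads identically on both sides.

`[c:8]1([CH:1]2[CH2:7][CH2:3][N:2]([CH2:5]C3CCC3)[CH2:4][CH2:6]2)nnc(o1)-c1c2n(cccc2)c(C(C)C)n1`

The moving part is the whole saturated ring, C7-C3-N2-C4-C6-C1, with its single ring nitrogen. OrbMol v2 (a neural network potential) gave both geometries and energies. Reading the ring: N2 and C1 sit opposite each other, with C3 and C7 along one edge and C4 and C6 along the other. N2 carries a cyclobutylmethyl group through C5, and C1 carries an oxadiazole through C8, which leads on to a fused bicyclic group bearing an isopropyl. What happens here is a piperidine ring moving out of its chair. The chair is the one in which C5 on N2 is equatorial and C8 on C1 is axial. A chair with an axial group need not be the lower of the ring's two chairs. The two minima are a chair and a boat-like form.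

The forecaster began with the parent saturated ring and the cost of reaching its half-chair-like crest and its twist-boat, then trimmed both figures a little for the nitrogen, whose softer torsions and lone pair in place of a hydrogen removed some eclipsing at the crest. It then noted that the starting chair was not the best chair, with the oxadiazole on C1 suffering gauche contacts with axial hydrogens on the ring. It judged that strain mild, on the mistaken ground that a flat ring eases it by turning its edge inward; such a ring normally turns its face inward to ease the strain. Leaving the chair relieved much of it, so the forecaster took the end point, and the crest to a lesser extent, to sit lower against the start. It pictured the cyclobutylmethyl group on N2 staying in a roomy pseudo-equatorial spot, with slight flattening at the nitrogen adding little cost. The fused bicyclic group and the isopropyl counted as spectators. It settled on a barrier a little below the parent value and a twist-boat some way above the start.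

Now the calculation, point by point. Gas-phase electronic energy is meant, counted from the first minimum. The step takes a climb of 9.9 kcal/mol to the saddle point. The path began from a single initial conformer. The guess for the barrier, 9.5 kcal/mol, proved 0.4 kcal/mol too low. Counted from the start, the final form is 6.8 kcal/mol higher. On end minus start the forecaster said 4.0 kcal/mol, which is 2.8 kcal/mol too low. From the end point, the ring needs 3.1 kcal/mol for the reverse step. At the saddle point the angle sum at N2 comes to 350°; it is about 330° in the chair and about 340° in the boat-like form. The ring's puckering amplitude is 0.55 Å in the chair, 0.60 Å in the transition state and 0.71 Å in the boat-like form. The potential imitates ωB97M-V/def2-TZVPD. The atoms C1 and N2 keep their substituents throughout. The other chair lies beyond this step and was left out.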